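Let us start with the bonds, class. In `COC(=O)O[C:3]([CH2:9][CH2:5][CH:8]=[CH2:2])=[CH2:1]` one new bond has to be made, C2-C1, which forms between two terminal methylene carbons. One bond has to go: C5-C9 breaks, the link between the two methylene groups in the middle of the chain. Around these, C8-C5 rises to a double bond and C9-C3 rises to a double bond, while C2-C8 drops to a single bond and C3-C1 drops to a single bond. What comes out? Write it down and you get `COC(=O)O[C:3](=[CH2:9])[CH2:1][CH2:2][CH:8]=[CH2:5]`. Take the labels away and you find the same molecule as you started with, the carbonate group still on C3. At the saddle point the reacting atoms form a ring of six atoms, in a chair shape.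

Now you ask me for the barrier. Which barrier do you mean? How high is it, from where is it counted, and with which method? One saddle point can carry several numbers, all of them correct, and you have to say which one you quote. Here is our convention: what follows is electronic energy at ωB97M-V/def2-TZVP on geometries from B3LYP-D3(BJ)/def2-SVP in the gas phase wherever nothing else is named, with each barrier counted from the reactant at its lowest located minimum. In that convention the step has a 37.8 kcal/mol barrier in electronic energy above the reactant at its lowest located minimum at ωB97M-V/def2-TZVP//B3LYP-D3(BJ)/def2-SVP in the gas phase.

From where else can you count? You can follow the path from the saddle point back to the minimum where it ends on the reactant side. Counted from that point, the calculation gives a 37.7 kcal/mol barrier in electronic energy above the minimum at the reactant end of the path at ωB97M-V/def2-TZVP//B3LYP-D3(BJ)/def2-SVP in the gas phase.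

What happens when you keep the geometries and change the method? Side by side, with the saddle point and the minima on both sides kept as optimised at B3LYP-D3(BJ)/def2-SVP, the barrier in electronic energy above the reactant at its lowest located minimum in the gas phase comes to 33.4 kcal/mol at B3LYP-D3(BJ)/def2-SVP, 32.3 kcal/mol at B3LYP-D3(BJ)/6-31G(d), 32.7 kcal/mol at B3LYP-D3(BJ)/def2-TZVP and 37.8 kcal/mol at ωB97M-V/def2-TZVP. Take the level of the geometry itself as the reference and look at each step away from it. For one basis set, going from B3LYP-D3(BJ)/def2-SVP to B3LYP-D3(BJ)/6-31G(d)//B3LYP-D3(BJ)/def2-SVP, in electronic energy in the gas phase, lowers the barrier, counted from the reactant at its lowest located minimum, by 1.1 kcal/mol. For the other, going from B3LYP-D3(BJ)/def2-SVP to B3LYP-D3(BJ)/def2-TZVP//B3LYP-D3(BJ)/def2-SVP, in electronic energy in the gas phase, moves the barrier, counted from the reactant at its lowest located minimum, by 0.7 kcal/mol, which counts as about the same.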